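Which groups sit on the reacting atoms? The reaction as drawn is `C[CH:5]=[N+:1]=[N-:4].CC1(C)CC(C)(C)[C:2]1=[S:7]>>CC1(C)CC(C)(C)[C:2]12[N:4]=[N:1][C@@H:5](C)[S:7]2`.

As drawn, from left to right, this step is a 1,3-dipolar cycloaddition of a diazo compound to a thiocarbonyl group.

What does the diazo partner bring? In `C[CH:5]=[N+:1]=[N-:4]`, C5 bears a methyl group and one hydrogen and is doubly bonded to N1, which carries the positive formal charge. N4, at the end of the chain, carries the negative formal charge.

What does the thiocarbonyl partner bring? In `CC1(C)CC(C)(C)[C:2]1=[S:7]`, C2 is doubly bonded to S7 and belongs to a four-membered ring. Both ring neighbours of C2 are quaternary carbons with two methyl groups each, and a methylene group closes the ring opposite C2.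

Which bonds change? Two bonds form: C5-S7 and N4-C2. C5-N1 drops to a single bond, and S7-C2 drops to a single bond.

What is new in the product? `C[C@@H:5]1[N:1]=[N:4][C:2]2([S:7]1)C(C)(C)CC2(C)C` has a five-membered ring of C2, N4, N1, C5 and S7, and neither nitrogen carries a formal charge. C2 now bears S7 and N4 and is shared by both rings. C5, now a stereocentre, bears S7 beside N1, its methyl group and its hydrogen.

Barriers from the separated molecules, in electronic energy, in the gas phase, on geometries optimised at B3LYP-D3(BJ)/def2-SVP.

2.1 kcal/mol at B3LYP-D3(BJ)/def2-SVP, 4.8 kcal/mol at B3LYP-D3(BJ)/def2-TZVP: this step's barrier moves by +2.7 kcal/mol between the two.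

The median move among 47 steps of its class computed alike is +3.5 kcal/mol; the middle eight tenths reach from +2.3 kcal/mol to +4.1 kcal/mol: this step lies inside that span.

For a next step computed alike, put the B3LYP-D3(BJ)/def2-TZVP barrier at the B3LYP-D3(BJ)/def2-SVP barrier plus the class's median, allowance 1.2 kcal/mol: among the steps counted the allowance covered eight of ten or more.

By themselves this step's two barriers differ by 2.7 kcal/mol; the class's median added gives a sum of 5.6 kcal/mol, 0.8 kcal/mol away: within the allowance.

This step is one of the 47 steps counted.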